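`C[C@H:5]([O:2]N)[C@H:1](C)[NH2:4]`

The reacting atoms C1, N4, C5 and O2 form a ring of four atoms at the saddle point of this step: `C[C@H:5]([O:2]N)[C@H:1](C)[NH2:4]>>C[C@@H:5]([NH2:4])[C@@H:1](C)[O:2]N`. The class of this step gathers steps that start from one molecule, drawn from two public data sets and recomputed at one level, in each of which, as here, a carbon-nitrogen bond forms, a carbon-oxygen bond forms, a carbon-nitrogen bond breaks and a carbon-oxygen bond breaks. For the class it counts which bonds change and which of them share an atom, nothing else in the molecule; no member has more than 9 non-hydrogen atoms. The reactant is a saturated open chain of four carbons with no formal charge. Its two inner carbons, C1 and C5, are directly bonded to each other, and each carries one hydrogen and one methyl group. C1 also bears N4, the nitrogen of a primary amino group. C5 also bears O2, and O2 in turn bears a terminal amino group, giving C5 an aminooxy substituent. The two nitrogen-containing substituents stand on neighbouring carbons, and both of these carbons are stereocentres. In the step, C5-O2 breaks, C1-N4 breaks, C5-N4 forms and C1-O2 forms. In the product, C5 bears the primary amino group through N4 and C1 bears the aminooxy group through O2. Read without labels, reactant and product have the same atoms in the same order, and the stereo mark at both centres is reversed, so the product is the mirror image of the reactant. One level throughout, B3LYP-D3(BJ)/def2-SVP, geometries and harmonic frequencies included; 298.15 K, an ideal gas at 1 atm; in this class one molecule passes through the saddle point; each barrier is taken from the minimum at the reactant end of the path. To reach a free energy of activation the electronic barrier is corrected for zero-point energy, for thermal enthalpy and, through minus the temperature times its change, for entropy. This step's barrier goes from 81.8 kcal/mol in electronic energy to 78.4 kcal/mol in free energy: by -3.4 kcal/mol. One molecule keeps its translation and nearly all its rotation: the entropy term alone comes to -0.2 kcal/mol. Counted over 104 of the class's steps, the correction has a median of -4.1 kcal/mol; the middle four fifths reach from -5.5 kcal/mol to -2.4 kcal/mol; the step told here lies inside that range. Taking 4.1 kcal/mol off the electronic barrier of each of these steps gave the one in free energy to within 1.7 kcal/mol in at least four cases in five: the margin to keep. What the median correction gives here, 77.7 kcal/mol, misses the computed 78.4 kcal/mol by 0.7 kcal/mol: inside the margin.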